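`[O:1]=[CH2:2].C[CH:4](O)[NH2:6]`

At the saddle point the reacting atoms form a ring of six: O1, C2, H4, C4, N6 and H6. Reading the equation tells me what this ring has to do. On one side stands `[CH2:2]=[O:1]`, a carbonyl compound with C2 bonded to O1. On the other stands `C[CH:4]([NH2:6])O`, where C4 carries a methyl group, a hydroxyl group, the amino nitrogen N6 and the hydrogen H4. Two hydrogens change hands. H4 leaves C4 for C2, and H6 leaves N6 for O1. So H4-C4 and H6-N6 break, while C2-H4 and O1-H6 form. C2-O1 drops to a single bond, and C4-N6 rises to a double bond. The products are `CO` and `[H]/[N:6]=[C:4](/C)O`, and the hydroxyl group stays on C4.

Anyone planning around this step has two plain questions. How high is the barrier to this exchange of hydrogens, and which side of the equation lies lower in energy? A third comes straight behind them: how far do those figures differ from one level to another?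

The saddle point and the minima on both sides were optimised at B3LYP-D3(BJ)/def2-SVP in gas phase, and each other level here is a single point on those structures. Energies are given in electronic energy at B3LYP-D3(BJ)/def2-SVP in the gas phase, unless something else is named, and a barrier is counted from the separated molecules. For the optimised structures, the calculation gives a 20.0 kcal/mol barrier in electronic energy above the separated molecules at B3LYP-D3(BJ)/def2-SVP in the gas phase. Across the whole equation, it gives a -6.5 kcal/mol reaction energy in electronic energy between the separate, relaxed molecules of the two sides at B3LYP-D3(BJ)/def2-SVP in the gas phase.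

Staying with the same basis set, a single point on those structures yields a 23.8 kcal/mol barrier in electronic energy above the separated molecules at B3LYP/def2-SVP//B3LYP-D3(BJ)/def2-SVP in the gas phase. The two sides of the equation then stand apart by a -7.1 kcal/mol reaction energy in electronic energy between the separate, relaxed molecules of the two sides at B3LYP/def2-SVP//B3LYP-D3(BJ)/def2-SVP in the gas phase. Set against B3LYP-D3(BJ)/def2-SVP, B3LYP/def2-SVP//B3LYP-D3(BJ)/def2-SVP raises the barrier, counted from the separated molecules, by 3.8 kcal/mol, both in electronic energy in the gas phase.

The remaining two levels bring a new basis set, each with its own functional. Take M06-2X/def2-TZVP, where the same ring of six atoms comes out with a 29.1 kcal/mol barrier in electronic energy above the separated molecules at M06-2X/def2-TZVP//B3LYP-D3(BJ)/def2-SVP in the gas phase. For the full equation, that single point gives a -8.4 kcal/mol reaction energy in electronic energy between the separate, relaxed molecules of the two sides at M06-2X/def2-TZVP//B3LYP-D3(BJ)/def2-SVP in the gas phase. Set against B3LYP-D3(BJ)/def2-SVP, M06-2X/def2-TZVP//B3LYP-D3(BJ)/def2-SVP raises the barrier, counted from the separated molecules, by 9.0 kcal/mol, both in electronic energy in the gas phase.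

One level remains. On the same structures, the calculation arrives at a 29.9 kcal/mol barrier in electronic energy above the separated molecules at ωB97M-V/def2-TZVP//B3LYP-D3(BJ)/def2-SVP in the gas phase. Between the two sides of the equation stands a -7.3 kcal/mol reaction energy in electronic energy between the separate, relaxed molecules of the two sides at ωB97M-V/def2-TZVP//B3LYP-D3(BJ)/def2-SVP in the gas phase. Set against B3LYP-D3(BJ)/def2-SVP, ωB97M-V/def2-TZVP//B3LYP-D3(BJ)/def2-SVP raises the barrier, counted from the separated molecules, by 9.8 kcal/mol, both in electronic energy in the gas phase.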